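A forecaster working blind had the structures of both molecules, the bonds that change, the level and the medium, and it had no number from the calculation. The step reads `C1C[C:2](=[CH2:5])[C:7]1=[CH2:6].FC[CH:3]=[O:8]>>FC[C@H:3]1[CH2:6][C:7]2=[C:2](CC2)[CH2:5][O:8]1`. As drawn, from left to right, this step is a hetero-Diels-Alder reaction of a diene with a heterodienophile. Partner A is `[CH2:6]=[C:7]1CC[C:2]1=[CH2:5]`, which bears C2, C5, C6 and C7, and partner B is `[O:8]=[CH:3]CF`, which bears C3 and O8. In partner A, C5 and C6 are methylene ends on C2 and C7, two neighbouring atoms of a four-membered ring. In partner B, C3 is the aldehyde carbon, bonded to O8 and to the fluoromethyl group. The bonds C6-C3 and C5-O8 form. The product holds a six-membered ring of C3, C6, C7, C2, C5 and O8. C7-C2 rises to a double bond, C6-C7 drops to a single bond, C2-C5 drops to a single bond and C3-O8 drops to a single bond.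

The forecaster reasoned that a carbonyl partner would give a higher barrier than an all-carbon one, and that the new double bond between C2 and C7 would push it up further. The fluoromethyl group was thought to lower it somewhat. The forecaster reasoned that the same group would make C3 more electrophilic, and that C6-C3 should be the shorter forming bond at the transition state, with C5-O8 the longer one. The forecaster judged that bond formation would stand midway between the two ends of the path, and it concluded that the transition state would be central.

For the numbers that now enter, the level is ωB97M-V/def2-TZVP//B3LYP-D3(BJ)/def2-SVP in the gas phase, the energies are given in electronic energy and a barrier is counted from the separated molecules, unless something else is named. The path computed for this step runs through the exo saddle point, though the endo one is lower in energy. In the calculation, level after level on the same structures (the saddle point and the minima on both sides, from B3LYP-D3(BJ)/def2-SVP), the barrier in electronic energy above the separated molecules in the gas phase reads 17.3 kcal/mol at B3LYP-D3(BJ)/def2-SVP, 16.4 kcal/mol at B3LYP-D3(BJ)/6-31G(d), 15.1 kcal/mol at PBE0-D3(BJ)/def2-SVP, 17.8 kcal/mol at PBE0-D3(BJ)/def2-TZVP and 23.2 kcal/mol at ωB97M-V/def2-TZVP; the blind forecast of 26.0 kcal/mol for the barrier in electronic energy above the separated molecules at ωB97M-V/def2-TZVP//B3LYP-D3(BJ)/def2-SVP in the gas phase was 2.8 kcal/mol too high. The complete step comes out with a reaction energy that comes to -26.2 kcal/mol between the separate, relaxed molecules of the two sides, in electronic energy at ωB97M-V/def2-TZVP//B3LYP-D3(BJ)/def2-SVP in the gas phase. On the deformation of each partner, the electronic distortion energy of partner B at B3LYP-D3(BJ)/def2-SVP in the gas phase, 17.1 kcal/mol, is smaller than that of partner A, 25.1 kcal/mol. Against that deformation stands an electronic interaction energy of -24.8 kcal/mol between the two distorted partners at the transition state at B3LYP-D3(BJ)/def2-SVP in the gas phase.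

Turning to the geometry, along the path the bonds change in one stage. The optimised saddle point has C6-C3 at 2.00 Å at the transition state; the forecast of 2.05 Å for C6-C3 was 0.05 Å too long, which counts as a hit. The oxygen end of the new ring shows C5-O8 at 2.06 Å; the forecast of 2.25 Å for C5-O8 was 0.19 Å too long. The path ends with C6-C3 at 1.54 Å at the product end of the path and C5-O8 at 1.42 Å.

For how far each bond has come, bond orders are Wiberg bond orders in the IAO basis and charges are IAO charges, at B3LYP-D3(BJ)/def2-SVP. The forming pair carries a bond order of 0.50 for C6-C3 at the transition state and a bond order of 0.34 for C5-O8. The bonds of the old framework stand with a bond order of 1.35 for C7-C2, a bond order of 1.38 for C6-C7 and a bond order of 1.48 for C2-C5. The carbonyl group of partner B shows a bond order of 1.42 for C3-O8. Between the two molecules, partner A has given up 0.26 e of charge at the transition state, and partner B has taken up 0.26 e of charge at the transition state. C6-C3 stands at 51% of its change in bond order at the transition state, and C5-O8 stands at 35% of its change in bond order. The two forming bonds have made 43% of their change in bond order on average; the blind forecast that the transition state would be central holds: the saddle point is central.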